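On the nitrone `CC[N+:1](=[CH2:6])[O-:9]`, an ethyl group sits on the positively charged N1, which also carries the formally negative O9 and is double-bonded to C6, a methylene end with two hydrogens and no other substituent. The partner `CS(=O)(=O)[C:5]#[N:7]` is a sulfonyl cyanide: a methylsulfonyl group sits directly on C5, the carbon of the cyano group, while N7 at the far end of that group carries no substituent at all. In the step drawn, the two ends of the nitrone's three-atom unit of C6, N1 and O9 add across the triple bond between C5 and N7. C6 attaches to the cyano nitrogen as the C6-N7 bond forms, and in the same step the oxygen attaches to the cyano carbon as the O9-C5 bond forms. The C6-N1 bond drops to a single bond, and the N7-C5 bond drops to a double bond. The product `CC[N:1]1[CH2:6][N:7]=[C:5](S(C)(=O)=O)[O:9]1` contains a new ring of five atoms. N1 and O9 are neutral in it as drawn, and C5 now bears O9 beside its sulfonyl group.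

We have computed 32 reactions of this reaction's class ourselves and counted them into a card (the numbers of one class's reactions, counted together); as drawn, each of them is a 1,3-dipolar cycloaddition of a nitrone to a nitrile; they all pair a nitrone with a cyanoformate ester, a carbamoyl cyanide, a sulfonyl cyanide or an N,N-disubstituted cyanamide. All energies here are electronic, at ωB97M-V/def2-TZVP//B3LYP-D3(BJ)/def2-SVP in the gas phase, and a barrier is measured from the separated molecules. The card's median barrier is 7.8 kcal/mol, and eight of ten of its barriers lie between 3.2 kcal/mol and 12.9 kcal/mol. Estimating each member by the median of all the others gives a mean absolute error of 3.6 kcal/mol, and 19% of the members come out within two kcal/mol. Without this reaction in the count the card's median, its estimate, is 8.3 kcal/mol. 3.7 kcal/mol is the barrier from this reaction's own calculation. That lies inside the span of the card's middle eight tenths. The estimate came out 4.6 kcal/mol too high, a miss larger than the card's mean error of 3.6 kcal/mol. At the saddle point, C6-N7 measures 1.98 Å to 2.14 Å in eight of ten of the card's reactions, 2.06 Å by the card's estimate and 2.11 Å in the calculation; O9-C5 measures 1.76 Å to 1.98 Å in eight of ten of the card's reactions, 1.83 Å by the card's estimate and 1.78 Å in the calculation.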